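`C[CH:6]=[O:3].C/[N:5]=[CH:1]/C`

Which bonds have to be made among N5, C6, C1 and O3, and which have to give up their double bond? Write the reaction out and you can read it off: `C[CH:6]=[O:3].C/[N:5]=[CH:1]/C>>C[N:5]1[C@H:6](C)[O:3][C@H:1]1C`. The bonds that change in this step: a carbon-nitrogen bond forms, a carbon-oxygen bond forms, a carbon-nitrogen double bond becomes a single bond and a carbon-oxygen double bond becomes a single bond; the members of its class, steps that start from two molecules, drawn from a public data set and recomputed here, share this pattern. Of a structure only the changing bonds, and which of them have an atom in common, decide on membership; 9 non-hydrogen atoms is the largest member's size.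

Start with the two partners. You have acetaldehyde: C6 carries a methyl group and a hydrogen and is double-bonded to O3. Beside it you have an imine: C1 carries a methyl group and a hydrogen and is double-bonded to N5, and N5 bears a methyl group of its own, trans to the one on C1 as drawn. Where does the nitrogen go? N5 attaches to C6, and N5-C6 forms. Where does the oxygen go? O3 attaches to C1, and C1-O3 forms. What becomes of the two double bonds you started with? C6-O3 drops to a single bond, and C1-N5 drops to a single bond. How many atoms react? Four, and at the saddle point the reacting atoms form a ring of four atoms. What is new in the product? You now have a four-membered ring in which N5 and O3 each stand between C1 and C6. C1 and C6 each bear a nitrogen and an oxygen beside their methyl group and hydrogen, and both are stereocentres as drawn.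

On geometries from B3LYP-D3(BJ)/def2-SVP throughout: electronic energies in the gas phase, with barriers from the separated molecules. 40.9 kcal/mol at B3LYP-D3(BJ)/def2-SVP, 42.0 kcal/mol at ωB97M-V/def2-TZVP: this step's barrier moves by +1.1 kcal/mol between the two. That move has a median of +1.0 kcal/mol in its class (88 steps computed alike) and runs from -0.4 kcal/mol to +2.4 kcal/mol in eight of ten: this step lies inside that span. The class moves by +1.0 kcal/mol in the median, by less than its allowance; on a single step the median may help or not; for a next step computed alike expect the barrier at ωB97M-V/def2-TZVP within 1.4 kcal/mol of its barrier at B3LYP-D3(BJ)/def2-SVP plus the class's median: eight of ten or more of the counted steps lay inside. Taken as it is, this step's barrier at B3LYP-D3(BJ)/def2-SVP misses the one at ωB97M-V/def2-TZVP by 1.1 kcal/mol; with the median added the sum reads 41.9 kcal/mol and misses by 0.1 kcal/mol: within the allowance. This step is one of the 88 steps counted.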